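What sits where, straight from the drawing: `O=C(C(F)(F)F)[C:6]#[N+:5][S-:9].Fc1cccc([CH:4]=[O:7])c1>>O=C(C(F)(F)F)[C:6]1=[N:5][S:9][C@@H:4](c2cccc(F)c2)[O:7]1`. C6 carries the trifluoroacetyl group and is triple-bonded to N5. N5 bears the formal plus charge, and S9, at the end of that chain, bears the formal minus. In the other molecule C4 is the aldehyde carbon, double-bonded to O7, with one hydrogen and the fluorophenyl ring on it; the fluorine stands meta to C4 on that ring.

Reading across to the right-hand side, C6-O7 forms and S9-C4 forms. O7-C4 drops to a single bond, and C6-N5 is drawn as a double bond in the product. C4 keeps its hydrogen and its fluorophenyl ring, and the trifluoroacetyl group stays on C6. The drawn product holds a five-membered ring of carbon, nitrogen, sulfur, carbon and oxygen.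

The step drawn here, read from left to right, is a 1,3-dipolar cycloaddition of a nitrile sulfide to a carbonyl group.

The saddle point and the minima on both sides were optimised at B3LYP-D3(BJ)/def2-SVP; every other level here is a single point on those geometries. That leaves some open questions. How high is the saddle point above the separated molecules? How far does that number differ from one level to the next? And what happens to it when the count starts from the complex of the two partners? The level is B3LYP-D3(BJ)/def2-SVP in the gas phase, the energies are given in electronic energy and a barrier is counted from the separated molecules, unless something else is named.

The shifts come ahead of the barriers in these notes, and the change of basis set is the one to take up at the start. Computed on the same geometries, from B3LYP-D3(BJ)/def2-SVP to B3LYP-D3(BJ)/def2-TZVP//B3LYP-D3(BJ)/def2-SVP the barrier, counted from the separated molecules, rises by 4.0 kcal/mol; both barriers are in electronic energy in the gas phase. Then the level with another functional and another basis set. In the calculation, from B3LYP-D3(BJ)/def2-SVP to M06-2X/6-31G(d)//B3LYP-D3(BJ)/def2-SVP the barrier, counted from the separated molecules, rises by 3.0 kcal/mol; both barriers are in electronic energy in the gas phase.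

Now the barriers themselves, in the same order of levels, starting from the geometry's own. As computed, on the geometries optimised at B3LYP-D3(BJ)/def2-SVP, the saddle point's and those of the minima on both sides, the barrier in electronic energy above the separated molecules in the gas phase comes to 1.6 kcal/mol at B3LYP-D3(BJ)/def2-SVP, 5.6 kcal/mol at B3LYP-D3(BJ)/def2-TZVP and 4.6 kcal/mol at M06-2X/6-31G(d).

Next the product side of the step, level by level. The calculation places the step at a reaction energy of -30.0 kcal/mol between the separate, relaxed molecules of the two sides, in electronic energy at B3LYP-D3(BJ)/def2-SVP in the gas phase. Next in the order comes a reaction energy of -27.8 kcal/mol between the separate, relaxed molecules of the two sides, in electronic energy at B3LYP-D3(BJ)/def2-TZVP//B3LYP-D3(BJ)/def2-SVP in the gas phase. The third level has a reaction energy of -39.0 kcal/mol between the separate, relaxed molecules of the two sides, in electronic energy at M06-2X/6-31G(d)//B3LYP-D3(BJ)/def2-SVP in the gas phase.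

One question is still open: the starting point of the count. The saddle point then carries a barrier that comes to 10.6 kcal/mol above the complex of the two partners, in electronic energy at B3LYP-D3(BJ)/def2-SVP in the gas phase. Counted from the complex of the two partners the barrier in electronic energy at B3LYP-D3(BJ)/def2-SVP in the gas phase is 9.0 kcal/mol higher than counted from the separated molecules. Keep basis-set superposition in mind: with a double-zeta basis, partners that sit close use each other's basis functions, so the complex and the saddle point both come out a few kcal/mol too low relative to the separated molecules. Outside that comparison, ωB97M-V/def2-TZVP, which benchmarks usually find more accurate, gives this step a reaction energy of -40.6 kcal/mol on the same geometries. ωB97M-V/def2-TZVP also gives this step a barrier of 5.6 kcal/mol above the separated molecules, though there it is not clearly the better level.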